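In `C[B:3](C)[CH2:7][C:5](c1ccc(C#N)cc1)=[O:1]>>C[B:3](C)[O:1][C:5](c1ccc(C#N)cc1)=[CH2:7]`, one bond has to be made, B3-O1, and one has to be broken, B3-C7. The step drawn here, read from left to right, is a 1,3-shift of boron from carbon to oxygen in an alpha-boryl ketone. The reactant `C[B:3](C)[CH2:7][C:5](=[O:1])c1ccc(C#N)cc1` is a neutral molecule with no formal charge on any atom. Its boron atom, B3, has three bonds: two to methyl groups and one to the methylene carbon C7. C7 carries two hydrogens and joins B3 to the carbonyl carbon C5. C5 has three neighbours: C7, the doubly bonded oxygen O1, and a carbon of a benzene ring. That six-membered ring carries a cyano group para to C5. O1 is bonded to C5 alone. The reacting atoms thus make up the open chain B3, C7, C5, O1 as drawn, and the two ends of that chain are the atoms that become bonded. B3-O1 forms and B3-C7 breaks. C7-C5 rises to a double bond, and C5-O1 drops to a single bond. New in the product `[CH2:7]=[C:5]([O:1][B:3](C)C)c1ccc(C#N)cc1` are the boron-oxygen bond and the carbon-carbon double bond: B3 now bears O1 and its two methyl groups, O1 links B3 to C5, and C7 is a methylene end doubly bonded to C5, which keeps the aryl group. The two methyl groups, the two hydrogens on C7, the benzene ring and the cyano group stand on both sides of the arrow as they are. One molecule stands on each side, and both have the same atoms. Gas phase, electronic energies, barriers from the reactant at its lowest located minimum; the geometries come from B3LYP-D3(BJ)/def2-SVP. This step's barrier is 8.8 kcal/mol at M06-2X/def2-TZVP and 9.3 kcal/mol at ωB97M-V/def2-TZVP: it moves by +0.5 kcal/mol. Eight of ten of the 50 steps of its class computed alike show a move between +0.1 kcal/mol and +1.0 kcal/mol, with a median of +0.5 kcal/mol: this step lies inside that span. The class's median move, +0.5 kcal/mol, is small: what counts on a next step of this class computed alike is the allowance: the barrier at M06-2X/def2-TZVP with the median added came within 0.5 kcal/mol of the barrier at ωB97M-V/def2-TZVP in eight of ten or more of these steps. For this step too the sum came within the allowance: 9.3 kcal/mol, 0.0 kcal/mol from its barrier at ωB97M-V/def2-TZVP; with nothing added the two barriers lie 0.5 kcal/mol apart; this step is one of the 50 steps counted.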